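I start with what the forecaster could see. It had the structures, the bonds that change, the level and the medium. It saw no number from the calculation. I start from the same place.

Here is the step as drawn: `Fc1ccc([N:6]=[N+:4]=[N-:9])cc1.c1cc(C[C:8]#[CH:7])co1>>Fc1ccc(-[n:6]2[n:4][n:9][c:8](Cc3ccoc3)[cH:7]2)cc1`.

As drawn, from left to right, this step is a 1,3-dipolar cycloaddition of an azide to an alkyne.

Partner A is `[N-:9]=[N+:4]=[N:6]c1ccc(F)cc1`, which bears N4, N6 and N9, and partner B is `[CH:7]#[C:8]Cc1ccoc1`, which bears C7 and C8.

I read the atoms off the drawing. N6 carries the fluorophenyl ring. N9 is the terminal nitrogen of the azide. C7 is the terminal alkyne carbon. C8 carries the methylene group that leads to the furan ring. N6-C7 and N9-C8 must form. The product holds a new five-membered ring.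

Now the barrier. The forecaster reasoned that neither partner was strongly activated. It thought the fluorophenyl group only mildly electron-withdrawing. It reasoned that the methylene spacer kept the furan ring out of conjugation with the triple bond. It concluded that no strong push-pull would lower the barrier.

Next, the two forming bonds. The forecaster reasoned that N6 was the less reactive end of the azide. It judged that N9 was the more exposed end. It thought that C7 was the less hindered carbon of the alkyne. It expected N6-C7 to be somewhat shorter than N9-C8.

Last, the position on the path. The forecaster pictured the alkyne and the azide as hardly bent yet. It judged that the lengths of the forming bonds placed the transition state in the middle of the path.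

I leave the forecast here and turn to the calculation. I need a convention for the energies. Unless something else is named, barriers are counted from the complex of the two partners and given in electronic energy, in the gas phase, at ωB97M-V/def2-TZVP//B3LYP-D3(BJ)/def2-SVP.

I take the cost of reshaping the partners and their attraction, counted from the separated molecules. The 19.1 kcal/mol of electronic energy to distort partner A, the 7.5 kcal/mol of electronic energy to distort partner B and the electronic interaction energy of -12.6 kcal/mol between them add up to the barrier of 14.0 kcal/mol in electronic energy above the separated molecules at B3LYP-D3(BJ)/def2-SVP in the gas phase. The electronic distortion energy of partner A at B3LYP-D3(BJ)/def2-SVP in the gas phase, 19.1 kcal/mol, is larger than that of partner B, 7.5 kcal/mol.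

Now I go to the barrier from the complex. The calculation gives a barrier of 25.1 kcal/mol at ωB97M-V/def2-TZVP//B3LYP-D3(BJ)/def2-SVP in the gas phase, in electronic energy, above the complex of the two partners. The blind forecast of 26.5 kcal/mol for the barrier in electronic energy above the complex of the two partners at ωB97M-V/def2-TZVP//B3LYP-D3(BJ)/def2-SVP in the gas phase was 1.4 kcal/mol too high, which counts as a hit.

The whole step comes with a reaction energy of -68.2 kcal/mol at ωB97M-V/def2-TZVP//B3LYP-D3(BJ)/def2-SVP in the gas phase, in electronic energy, between the minima at the two ends of the path. What shape does the path have? The path has a single stage.

I move on to the geometry at the saddle point. I take the bond from the aryl-bearing nitrogen to the terminal carbon. The optimised structure has an N6-C7 distance of 2.22 Å at the transition state. The forecast of 2.20 Å for N6-C7 was 0.02 Å too short, which counts as a hit.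

Then comes the bond from the terminal nitrogen to the internal carbon. The same structure has an N9-C8 distance of 2.15 Å. The forecast of 2.32 Å for N9-C8 was 0.17 Å too long. N6-C7 at the transition state, 2.22 Å, is longer than N9-C8, 2.15 Å. The forecast that N6-C7 would be the shorter of the two does not hold. The finished ring shows an N6-C7 distance of 1.37 Å at the product end of the path and an N9-C8 distance of 1.37 Å.

How far have the bonds come? I fix the terms for that. By bond order is meant the Wiberg bond order in the IAO basis, by charge the IAO charge, at B3LYP-D3(BJ)/def2-SVP.

The new bonds show a bond order of 0.26 for N6-C7 at the transition state and a bond order of 0.30 for N9-C8. The old bonds show a bond order of 2.11 for N4-N9 and a bond order of 2.54 for C7-C8. N6-C7 stands at 21% of its change in bond order. N9-C8 stands at 23% of its change in bond order. On average the two forming bonds stand at 22% of their change in bond order. N9-C8 and N6-C7 are about equally far along at the transition state. The calculation also has a synchronicity of 0.97 at the transition state.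

I check the charges, each atom beside itself. At the nitrogen end I read N6 with a charge of -0.25 e at the reactant end of the path and N6 with a charge of -0.18 e at the transition state. At the alkyne end I read C7 with a charge of -0.24 e at the reactant end of the path and C7 with a charge of -0.19 e at the transition state.

One question remains: where does the transition state stand on the path? The blind forecast that the transition state would be central does not hold: this is an early transition state.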